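Two bonds have to be made in `O=[C:4]=[C:3](Cl)Cl.N#CC[C:9]#[C:2]C(F)(F)F>>N#CC[C:9]1=[C:2](C(F)(F)F)[C:3](Cl)(Cl)[C:4]1=O`: C3-C2 and C4-C9. No bond is drawn as breaking outright, yet C3-C4 drops to a single bond, and C9-C2 goes from a triple to a double bond. The product carries a four-membered ring. In it C2 bears the trifluoromethyl group, C9 the cyanomethyl group, C3 both chlorine atoms and C4 the carbonyl oxygen.

The step drawn here, read from left to right, is a [2+2] cycloaddition of a ketene with an alkyne to a cyclobutenone.

How high is the saddle point between these two ends? And before anyone accepts a figure, what exactly is that figure a height of? The convention has to be stated at the outset. Unless something else is named, barriers are counted from the separated molecules and given in electronic energy, in the gas phase, at ωB97M-V/def2-TZVP//B3LYP-D3(BJ)/def2-SVP. The calculation finds a barrier of 24.8 kcal/mol above the separated molecules, in electronic energy at ωB97M-V/def2-TZVP//B3LYP-D3(BJ)/def2-SVP in the gas phase.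

Can a bare electronic figure stand alone, or do the vibrations of the molecules change it? Zero-point energy is the vibrational energy that a molecule keeps even in its lowest vibrational state. With that term included, the saddle point has a barrier of 24.8 kcal/mol above the separated molecules, in electronic energy with zero-point energy at ωB97M-V/def2-TZVP//B3LYP-D3(BJ)/def2-SVP in the gas phase. Enthalpy is the next term to test, and it brings a barrier of 24.6 kcal/mol above the separated molecules, in enthalpy at ωB97M-V/def2-TZVP//B3LYP-D3(BJ)/def2-SVP in the gas phase.

What happens on the move to free energy? Here the saddle point shows a barrier of 36.3 kcal/mol above the separated molecules, in free energy (harmonic, 1 atm) at ωB97M-V/def2-TZVP//B3LYP-D3(BJ)/def2-SVP in the gas phase. The barrier, counted from the separated molecules, rises by 11.5 kcal/mol when free energy (harmonic, 1 atm) takes the place of electronic energy at B3LYP-D3(BJ)/def2-SVP in the gas phase.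

How much hangs on the treatment of the softest vibrations? The answer comes as a barrier of 38.1 kcal/mol above the separated molecules, in free energy (low modes after Grimme, 1 atm) at ωB97M-V/def2-TZVP//B3LYP-D3(BJ)/def2-SVP in the gas phase. And what of the standard state, which is a choice of convention? For the harmonic treatment, that choice leads to a barrier of 34.4 kcal/mol above the separated molecules, in free energy (harmonic, 1 M) at ωB97M-V/def2-TZVP//B3LYP-D3(BJ)/def2-SVP in the gas phase. With both choices in place, the saddle point has a barrier of 36.2 kcal/mol above the separated molecules, in free energy (low modes after Grimme, 1 M) at ωB97M-V/def2-TZVP//B3LYP-D3(BJ)/def2-SVP in the gas phase.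

One doubt remains open: does the electronic figure depend on the method used to evaluate it? The geometries stay as they are, and only the energy evaluation is exchanged. The barrier in electronic energy above the separated molecules in the gas phase, always with the saddle point and the minima on both sides as optimised at B3LYP-D3(BJ)/def2-SVP, comes to 16.0 kcal/mol at B3LYP-D3(BJ)/def2-SVP, 15.0 kcal/mol at B3LYP-D3(BJ)/6-31G(d), 23.4 kcal/mol at M06-2X/6-311+G(d,p), 25.4 kcal/mol at ωB97X-D/def2-TZVP and 24.8 kcal/mol at ωB97M-V/def2-TZVP. How wide is the gap to the level that produced the geometries? For one method, set against B3LYP-D3(BJ)/def2-SVP, M06-2X/6-311+G(d,p)//B3LYP-D3(BJ)/def2-SVP raises the barrier, counted from the separated molecules, by 7.4 kcal/mol; both barriers are in electronic energy in the gas phase. For another, set against B3LYP-D3(BJ)/def2-SVP, ωB97X-D/def2-TZVP//B3LYP-D3(BJ)/def2-SVP raises the barrier, counted from the separated molecules, by 9.4 kcal/mol; both barriers are in electronic energy in the gas phase.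

Where does the step lead once the saddle point is passed? The step shows a reaction energy that comes to -51.4 kcal/mol between the minima at the two ends of the path, in electronic energy at B3LYP-D3(BJ)/def2-SVP in the gas phase. The path also carries a reaction energy that comes to -51.2 kcal/mol between the minima at the two ends of the path, in electronic energy at ωB97M-V/def2-TZVP//B3LYP-D3(BJ)/def2-SVP in the gas phase.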